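`c1cc([C:5]([CH:6]=[C:4]=[O:9])=[O:1])ccn1.C[C:3]#[CH:2]>>C[c:3]1[o:1][c:5](-c2ccncc2)[cH:6][c:4](=[O:9])[cH:2]1`

`c1cc([C:5]([CH:6]=[C:4]=[O:9])=[O:1])ccn1.CO[C:3]#[CH:2]>>CO[c:3]1[o:1][c:5](-c2ccncc2)[cH:6][c:4](=[O:9])[cH:2]1`

Each of the two reactions drawn here, read from left to right, is a [4+2] cycloaddition of an alpha-oxoketene with an alkyne to a 4H-pyran-4-one.

The same alpha-oxoketene goes into the methyl member and the methoxy member, and the same two bonds are made in each. This molecule starts from a pyridine ring, joined through the carbon opposite its nitrogen to the ketone carbon C5, which carries the oxygen O1. C5 is joined to C6, a carbon with one hydrogen, and C6 is double-bonded to the ketene carbon C4, which carries O9. The partner in each case is a terminal alkyne, with the hydrogen on C2 and the substituent on C3.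

Two bonds form: O1-C3 and C4-C2. No bond breaks. The ketone oxygen becomes part of a ring, so O1-C5 drops to a single bond, C5-C6 rises to a double bond and C6-C4 drops to a single bond. The triple bond C3-C2 drops to a double bond.

The one group that is changed sits on C3, an atom that gains a bond, the one to O1. It is a methyl group in the methyl member and a methoxy group, attached through its oxygen, in the methoxy member.

Each product is a six-membered ring of five carbons and one oxygen. It has a ring ketone at the carbon opposite the ring oxygen, the pyridine ring on one neighbour of that oxygen, and the methyl or methoxy group on the other.

Each structure is the one optimised at B3LYP-D3(BJ)/def2-SVP, whatever the level of its energy; the kind of energy and the medium stay the same throughout: electronic energy, in the gas phase; the zero of both barriers is the separated molecules; gaps of 1.0 kcal/mol or less are left uncalled.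

The methyl member comes to a barrier of 17.0 kcal/mol at B3LYP/def2-SVP, the methoxy member to one of 7.6 kcal/mol; the gap is 9.4 kcal/mol, and the lower barrier is the methoxy member's.

At B3LYP-D3(BJ)/def2-SVP one finds a barrier of 11.6 kcal/mol for the methyl member and of 2.1 kcal/mol for the methoxy member; the methoxy member's is the lower by 9.5 kcal/mol.

Between B3LYP/def2-SVP and B3LYP-D3(BJ)/def2-SVP the two barriers move by -5.4 kcal/mol (the methyl member) and -5.5 kcal/mol (the methoxy member); with its sign, as the methoxy member's barrier less the methyl member's, the gap reads -9.4 kcal/mol and then -9.5 kcal/mol: a move of 0.1 kcal/mol.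

Across 299 counted pairs of 216 reactions in this class, a single barrier moves by a median of 5.7 kcal/mol, the gap of a pair by a median of 0.3 kcal/mol, signs left aside; eight of ten gaps stay within 0.6 kcal/mol; 177 of the pairs have a gap that is called at B3LYP/def2-SVP: at B3LYP-D3(BJ)/def2-SVP the order is kept in 172 of these, turned round in none and too close to call in 5; this pair is one of those counted.

When a further pair of the class is taken up, carry the gap over from B3LYP/def2-SVP to B3LYP-D3(BJ)/def2-SVP unchanged and allow 0.6 kcal/mol, which covers eight cases of ten; a barrier by itself moves by 5.7 kcal/mol in the median, at least twice as far as a gap (0.3 kcal/mol); the 0.6 kcal/mol comes from the spread of the gaps' moves and says nothing of the error of either level.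

This pair's own move of the gap, 0.1 kcal/mol, lies within the 0.6 kcal/mol that covers eight cases of ten; the order of the two holds, with the methoxy member the lower at B3LYP/def2-SVP as at B3LYP-D3(BJ)/def2-SVP.

How often such an estimate holds was counted on some computed cases of the class; for further cases it may hold less often.

With the geometries unchanged, a better level, ωB97M-V/def2-TZVP, gives barriers of 19.2 kcal/mol for the methyl member and 9.0 kcal/mol for the methoxy member.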